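`c1n(C)c([C@@](c2ccccc2)(c2[cH:10][c:9]3c(cc2)c[cH:5][n:8]3-[c:7]2[cH:1]ccc3ccc[cH:6][c:2]32)O)cn1`

A: An indole carries a naphthalene ring on its nitrogen N8, joined through C7, and the benzene ring of the indole bears a carbinol carbon with hydroxyl, phenyl and methylimidazole groups. `c1n(C)c([C@@](c2ccccc2)(c2[cH:10][c:9]3c(cc2)c[cH:5][n:8]3-[c:7]2[cH:1]ccc3ccc[cH:6][c:2]32)O)cn1`
B: The single bond N8-C7 is the moving part, with the indole on one end and the naphthalene on the other. The step is a turn around the bond that joins two aromatic rings, through the plane.
A: Where do the shapes and energies in this walk come from?
B: OrbMol v2 (a neural network potential) provided the energies and geometries.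
A: Which atoms sit beside the moving bond?
B: Around N8-C7, C5 bears a hydrogen, C9 belongs to a fused ring, C1 bears a hydrogen and C2 belongs to a fused ring. H5 sits on C5 and H1 on C1, H10 sits on the benzene carbon bonded to C9, and H6 sits on the ring carbon bonded to C2.
A: The drawing leaves the passage open. Which atoms go past which, and how near do their hydrogens come?
B: At the transition state C9 faces C1 and C5 faces C2. Where C9 passes C1, H10···H1 closes to 1.71 Å at the saddle point. Where C5 passes C2, H5···H6 closes to 1.72 Å at the transition state.
A: How far do the ring systems turn, and what happens to the bond and the angle at C7?
B: The twist of one ring against the other goes from about 65° before the turn to 6° in the transition structure and to about 65° after the turn. At the transition state the dihedral angle C9-N8-C7-C2 comes to 172°. N8-C7 goes from 1.42 Å before the turn to 1.43 Å in the transition state and to 1.42 Å after the turn. The angle N8-C7-C2 goes from 119° through 124° at the saddle point to 120°.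
A: What does the turn cost?
B: Values are gas-phase electronic energy, measured from the starting form, if nothing else is said. The turn demands a climb of 19.7 kcal/mol in electronic energy to the saddle point and carries 20.8 kcal/mol as the free energy of activation at 298 K (low modes treated after Grimme). One initial conformer stands behind the barrier.
A: Where does the turn end?
B: The second minimum sits 1.9 kcal/mol above the first in electronic energy. In free energy at 298 K the end lies at 1.4 kcal/mol against the start. Leaving that minimum takes a return barrier of 17.8 kcal/mol in electronic energy.
A: What level do these values stand for?
B: The potential aims to copy ωB97M-V/def2-TZVPD.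
A: And the opposite passage, with the partners exchanged?
B: The passage with C9 facing C2 was not computed.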